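Start with the drawing: `CO/[CH:7]=[CH:5]/[CH:2]=[CH2:9].C[C:6]([N+](=O)[O-])=[CH2:3]>>CO[C@H:7]1[CH:5]=[CH:2][CH2:9][C@:6](C)([N+](=O)[O-])[CH2:3]1`. What sits on the reacting atoms? A methoxy group stands on C7, at one end of the four-carbon chain, and C9 at the other end is a bare methylene end. In the second molecule, C6 carries a nitro group and a methyl group, while C3 is a bare methylene end. As drawn, from left to right, this step is a Diels-Alder reaction. Partner A is `[CH2:9]=[CH:2]/[CH:5]=[CH:7]/OC`, which bears C2, C5, C7 and C9, and partner B is `[CH2:3]=[C:6](C)[N+](=O)[O-]`, which bears C3 and C6. Which bonds change? Two bonds form, C9-C6 and C7-C3, and the product as drawn has a six-membered ring. C2-C5 rises to a double bond, and C9-C2, C5-C7 and C6-C3 each drop to a single bond.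

What would someone make of this with only the drawing in hand? The forecaster reasoned that the nitro group would make C3 the electrophilic end of partner B. It reasoned, mistakenly, that charge matching would pair C3 with the methoxy-bearing C7; the methoxy group in fact makes the far carbon, C9, the nucleophilic end of partner A. The forecaster expected C7-C3 to be the shorter bond and to run ahead of C9-C6 at the transition state. The forecaster thought that C9-C6 would lag at C6, with the nitro and methyl groups both in the way. As for the barrier, the forecaster reasoned that the strong match it saw between the partners would keep the electronic part low. It thought that the entropic cost of bringing two molecules together would come on top.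

Now go to the transition state. How long are the two forming bonds? The optimised structure has C9-C6 at 2.34 Å and C7-C3 at 2.15 Å at the transition state. The forecast of 2.65 Å for C9-C6 is 0.31 Å longer than the calculated value. On the methoxy side, the forecast of 2.05 Å for C7-C3 is 0.10 Å shorter than the calculated value and counts as a hit.

The charges are IAO charges and the bond orders are of Wiberg's kind, in the IAO basis, at B3LYP-D3(BJ)/def2-SVP. How far has each forming bond come? C9-C6 has covered 29% of the way to its product bond order at the transition state, and C7-C3 has covered 39% of the way to its product bond order. The blind forecast that C7-C3 would be further along than C9-C6 at the transition state has the numbers leaning in its favour: they put C7-C3 ahead, though not by enough on every measure for a firm call. The old double bond of partner B shows a bond order of 1.43 for C6-C3 at the transition state, and the central bond of partner A shows a bond order of 1.39 for C2-C5. Where on the path does this place the saddle point? The saddle point is early, and along the path the bonds change in one stage. Which partner gives electrons? Partner A has given up 0.16 e of charge at the transition state, and partner B has taken up 0.16 e of charge at the transition state.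

Now the energies. What follows is free energy (low modes after Grimme, 1 atm) at ωB97M-V/def2-TZVP on geometries from B3LYP-D3(BJ)/def2-SVP in the gas phase wherever nothing else is named, with each barrier counted from the separated molecules. How high is the barrier? The calculation gives a barrier in free energy (low modes after Grimme, 1 atm) above the separated molecules at ωB97M-V/def2-TZVP//B3LYP-D3(BJ)/def2-SVP in the gas phase that comes to 33.8 kcal/mol. The blind forecast of 22.0 kcal/mol for the barrier in free energy (low modes after Grimme, 1 atm) above the separated molecules at ωB97M-V/def2-TZVP//B3LYP-D3(BJ)/def2-SVP in the gas phase lies 11.8 kcal/mol under the calculated value. What does it cost, in electronic energy, to bend each partner into shape? The 20.4 kcal/mol of electronic energy to distort partner A, the 13.2 kcal/mol of electronic energy to distort partner B and the electronic interaction energy of -21.9 kcal/mol between them add up to the barrier of 11.7 kcal/mol in electronic energy above the separated molecules at B3LYP-D3(BJ)/def2-SVP in the gas phase. Where does the step end? Next comes a -25.4 kcal/mol reaction energy in free energy (low modes after Grimme, 1 atm) between the separate, relaxed molecules of the two sides at ωB97M-V/def2-TZVP//B3LYP-D3(BJ)/def2-SVP in the gas phase.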